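Groups at the reacting atoms in `[BH3-:6][NH3+:5].Fc1ccc([C:4](C2CC2)=[O:7])cc1>>[BH2:6][NH2:5].Fc1ccc([C@H:4](C2CC2)[OH:7])cc1`: C4 carries a cyclopropyl group and a para-fluorophenyl ring, and O7 is double-bonded to C4 and bears nothing else. The step drawn here, read from left to right, is a transfer of two hydrogens from an amine borane to a carbonyl group.

Start with the amine borane, `[BH3-:6][NH3+:5]`. Its B6-N5 bond is drawn single, with a formal minus on B6 and a formal plus on N5. B6 bears three hydrogens, one of them named H6. N5 also bears three hydrogens, one of them named H5. The two unnamed hydrogens on each of these atoms stay in place as drawn.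

Now the ketone, `Fc1ccc([C:4](C2CC2)=[O:7])cc1`. C4 has no hydrogen and is bonded to one ring carbon of the three-membered cyclopropyl ring and to one carbon of the benzene ring. The fluorine stands para to that attachment point. Neither ring has a bond on the list of changes, and the drawn product keeps both.

Two bonds break and two form, and all four involve hydrogen. On the boron side, B6-H6 breaks and H6-C4 forms. On the nitrogen side, H5-N5 breaks and H5-O7 forms. C4-O7 drops to a single bond.

The products are `[BH2:6][NH2:5]` and `[OH:7][C@H:4](c1ccc(F)cc1)C1CC1`. In the first, B6 and N5 each bear two hydrogens, and the formal charges are gone. The second is an alcohol: C4 now bears the former H6 and is a stereocentre, drawn as one enantiomer, while O7 bears the former H5 as a hydroxyl group.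

The geometries come from B3LYP-D3(BJ)/def2-SVP; the barriers, electronic energies in the gas phase, count from the separated molecules. From B3LYP-D3(BJ)/def2-SVP to B3LYP-D3(BJ)/def2-TZVP this step's barrier goes from 3.7 kcal/mol to 7.4 kcal/mol: by +3.7 kcal/mol. In its class, 34 steps computed alike, the same change comes to +3.5 kcal/mol in the median and to between +3.1 kcal/mol and +4.0 kcal/mol in eight of ten: this step lies inside that span. What to allow for on a next step of this class computed alike: 0.5 kcal/mol around the barrier at B3LYP-D3(BJ)/def2-SVP with the class's median added, as in eight of ten or more of these steps. For this step the sum is 7.2 kcal/mol and the barrier at B3LYP-D3(BJ)/def2-TZVP 7.4 kcal/mol: 0.2 kcal/mol apart, within the allowance.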